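`c1cncc([C:2]([C:5]2=[C:7]([CH3:8])CCC2)=[O:9])c1>>c1cncc(/[C:2](=[C:5]2\CCC[C:7]2=[CH2:8])[OH:9])c1`

`CC(C)[C:2]([C:5]1=[C:7]([CH3:8])CCC1)=[O:9]>>CC(C)/[C:2](=[C:5]1\CCC[C:7]1=[CH2:8])[OH:9]`

As drawn, from left to right, either reaction is a [1,5] sigmatropic shift of hydrogen from a methyl group, cis to the carbonyl group, to the oxygen of an enone or enal, giving a dienol.

What stays the same in both reactions is the reacting frame: a ketone built on a five-membered carbon ring whose double bond joins C5 and C7. C7 carries the methyl carbon C8, and C5 carries the carbonyl carbon C2, which is double-bonded to O9. In the 3-pyridyl member and the isopropyl member alike, H8 passes from the methyl carbon to the oxygen: the H8-C8 bond breaks and the H8-O9 bond forms. Along the chain of atoms between C8 and O9, the drawing rewrites the rest: C8-C7 rises to a double bond, C7-C5 drops to a single bond, C5-C2 rises to a double bond, and C2-O9 drops to a single bond. The one group that is changed stands on C2. In the 3-pyridyl member it is a six-membered ring with one nitrogen, bonded to C2 through a ring carbon; in the isopropyl member it is a branched three-carbon group, bonded through its central carbon. C2 is next to O9, the atom that gains a bond to H8. Each product is a dienol, with O9 now a hydroxyl oxygen on C2 and C8 a methylene end on the ring.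

Each structure is the one optimised at B3LYP-D3(BJ)/def2-SVP, whatever the level of its energy; the numbers compared are electronic energies in the gas phase; gaps of 1.0 kcal/mol or less are left uncalled; the two barriers have the same kind of zero: the reactant at its lowest located minimum. At M06-2X/def2-TZVP the calculation gives 30.3 kcal/mol for the 3-pyridyl member and 31.7 kcal/mol for the isopropyl member: the 3-pyridyl member has the lower barrier, by 1.4 kcal/mol. At ωB97M-V/def2-TZVP the barrier is 31.1 kcal/mol for the 3-pyridyl member and 32.3 kcal/mol for the isopropyl member, a gap of 1.2 kcal/mol with the 3-pyridyl member as the lower. Between M06-2X/def2-TZVP and ωB97M-V/def2-TZVP the two barriers move by +0.8 kcal/mol (the 3-pyridyl member) and +0.6 kcal/mol (the isopropyl member); the isopropyl member's barrier less the 3-pyridyl member's makes a gap of +1.4 kcal/mol before the change and of +1.2 kcal/mol after, a move of 0.2 kcal/mol. Across 93 counted pairs of 86 reactions in this class, 0.5 kcal/mol is the median size of a barrier's move and 0.2 kcal/mol that of a gap's; eight of ten gaps move by 0.3 kcal/mol or less; counted over the 34 pairs whose gap is called at M06-2X/def2-TZVP: the same order at ωB97M-V/def2-TZVP in 30, the other order in none, too close to call in 4; this pair is one of those counted. Where a further pair of the class comes in, carry the gap over from M06-2X/def2-TZVP to ωB97M-V/def2-TZVP unchanged and allow 0.3 kcal/mol, which covers eight cases of ten; against a gap's 0.2 kcal/mol, a barrier's own median move is 0.5 kcal/mol: twice as much or more; none of these numbers says how accurate either level is. This pair's gap moves by 0.2 kcal/mol, within the allowance of 0.3 kcal/mol; the order of the two holds, with the 3-pyridyl member the lower at M06-2X/def2-TZVP as at ωB97M-V/def2-TZVP.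

How often such an estimate holds was counted on some computed cases of the class; for further cases it may hold less often.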